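Which bonds change, and between which atoms, in `O=[C:4]1[O:8][CH2:5][C@@H:1]1c1ncco1>>O=[C:4]=[O:8].c1coc([CH:1]=[CH2:5])n1`, and what barrier does this step have? The reactant `O=[C:4]1[O:8][CH2:5][C@@H:1]1c1ncco1` holds a lactone ring of four atoms: C1, C4, O8 and C5. C1 bears one hydrogen and an oxazole ring, attached through the oxazole carbon that stands between its nitrogen and its oxygen, and C1 is the one stereocentre of the molecule. C5 is a methylene carbon bonded to O8. C4 is the carbonyl carbon, bonded to its exocyclic oxygen and to O8. As drawn, from left to right, this step is a loss of carbon dioxide from a beta-lactone ([2+2] cycloreversion to an alkene). The drawn products are carbon dioxide, `O=[C:4]=[O:8]`, and the vinyl oxazole `c1coc([CH:1]=[CH2:5])n1`. C1-C4 breaks, which detaches the carbonyl carbon from the carbon bearing the oxazole. C5-O8 breaks, which separates the ring oxygen from the methylene carbon. C1-C5 rises to a double bond, and this bond is the alkene of the vinyl group. O8-C4 rises to a double bond, which gives C4 two double bonds to oxygen. In the drawn alkene, C1 has three neighbours and is a stereocentre no longer. Nothing was optimised in a solvent model: the gas-phase geometries are kept, and the energy in such a model is computed on them as they are; barriers are told in electronic energy, at B3LYP-D3(BJ)/def2-SVP; a barrier is counted from the reactant at its lowest located minimum. In the gas phase this step's barrier is 36.9 kcal/mol; in a conductor-like polarizable continuum model of acetonitrile it is 37.1 kcal/mol; the shift with the change of medium is +0.2 kcal/mol. Across the 172 steps counted in this class, the median of the shifts is -4.1 kcal/mol, and -6.8 kcal/mol to -0.6 kcal/mol is the span of eight in ten; this step belongs to those counted and lies above that span. For a further step that belongs to this class, its barrier in the gas phase less 4.1 kcal/mol stands for the one in the conductor-like model of acetonitrile, plus or minus 3.5 kcal/mol, the farthest that the span runs from its median; the margin takes up the spread of the shift: how near a continuum model comes to a real solvent is another matter; more than half of the median shift is margin here (3.5 kcal/mol of 4.1 kcal/mol): the direction carries to a further step, the size much less so. Worked through for this step, 36.9 kcal/mol less 4.1 kcal/mol equals 32.8 kcal/mol; in the conductor-like model of acetonitrile the calculation finds 37.1 kcal/mol, so that 4.3 kcal/mol lies between the two, outside the margin; with nothing taken off the gap would be 0.2 kcal/mol: on this step the rule does worse than leaving the barrier as it is.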